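Read as drawn, the reactant `COC(=O)[C:5]1=[C:6](c2ccc(Br)cc2)[C@H:3]2O[C@@H:8]1[CH:1]=[CH:2]2` carries two substituents, and both stand on the ring double bond C5-C6: C5 bears a methyl ester group and C6 a para-bromophenyl group. The other carbons of the bicyclic skeleton bear hydrogen alone. C3 and C8 each have one hydrogen and the bridging oxygen, and C1 and C2 each have one hydrogen and share the second double bond of the skeleton. C3 is bonded to C6 and to C2, while C8 is bonded to C5 and to C1. The para-bromophenyl group thus stands next to C3, and the ester group next to C8.

The step as drawn is `COC(=O)[C:5]1=[C:6](c2ccc(Br)cc2)[C@H:3]2O[C@@H:8]1[CH:1]=[CH:2]2>>COC(=O)[c:5]1[c:6](-c2ccc(Br)cc2)[cH:3]o[cH:8]1.[CH:2]#[CH:1]`. As drawn, from left to right, this step is a retro-Diels-Alder loss of an alkyne from a 7-oxanorbornadiene to a furan.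

Two bonds break, C3-C2 and C8-C1, and each joins a bridgehead carbon to the unsubstituted two-carbon unit. No new connection appears between atoms that were apart in the reactant; every other change is one of order within a connection already drawn. C1 and C2 leave as `[CH:2]#[CH:1]`, and C1-C2 is a double bond in the reactant and a triple bond in the departing alkyne. The six-membered carbon ring of C3, C6, C5, C8, C1 and C2 is opened at both ends of that unit. What stays is the five-membered ring of the oxygen with C3, C6, C5 and C8, which becomes the furan `COC(=O)[c:5]1[cH:8]o[cH:3][c:6]1-c1ccc(Br)cc1`. Within that ring C3-C6 rises to a double bond, C5-C8 rises to a double bond, and C6-C5 drops to a single bond. The two carbon-oxygen bonds of the bridge remain in place as drawn. The ester group stays on C5 and the para-bromophenyl group on C6, so the two substituents are neighbours on the furan.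

The two breaking bonds differ in what stands next to them: C3-C2 has the aryl-bearing C6 beside its C3 end, and C8-C1 has the ester-bearing C5 beside its C8 end. The path was followed from the saddle point down to both ends, to the reactant on one side and to the furan and the alkyne on the other. The question in this case is where along that path the saddle point stands.

How far a bond has come means the share that it has made of its change in Wiberg bond order between the path's two ends; energies are electronic, at B3LYP-D3(BJ)/def2-SVP, in the gas phase, counted from the minimum at the reactant end of the path. This step's barrier is 40.1 kcal/mol and its reaction energy +15.0 kcal/mol. At the saddle point C3-C2 measures 2.21 Å (bond order 0.36) and C8-C1 measures 2.11 Å (bond order 0.41). On the mean the two breaking bonds have come 60% of their way at the saddle point; the 90 steps of its class computed alike show a median of 60%, eight of ten between 59% and 62%: this step lies at that median. Halved at the median of their reaction energies, +11.2 kcal/mol, these steps show a median of 60% at the saddle points of the less uphill half and of 61% in the other half: within a point of each other: in this class the two halves do not part; this step is of the more uphill half. Three classes computed alike, in the order of their median reaction energies, each with that median and with the median of how far the bonds have come at its saddle points: an allylboration of an aldehyde, 67 steps: -36.4 kcal/mol, 38%; a retro-Diels-Alder loss of an alkene from a bicyclooctadiene to an arene, 43 steps: -10.3 kcal/mol, 50%; this step's class, 90 steps: +11.2 kcal/mol, 60%. Within 2 points of the median of this step's class: there lie eight of ten or more of its steps, and so much a next step of the class has to allow for.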